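`O=[S@:5]1[CH2:6][CH:8]=[CH:1][C@@H:2](c2cccc(Cl)c2)[O:9]1`

Six atoms make up the ring on the left of the scheme: S5, C6, C8, C1, C2 and O9. The step in question is `O=[S@:5]1[CH2:6][CH:8]=[CH:1][C@@H:2](c2cccc(Cl)c2)[O:9]1>>O=[S:5]=[O:9].Clc1cccc(/[CH:2]=[CH:1]\[CH:8]=[CH2:6])c1`. Reading the structures, C6-S5 breaks and C2-O9 breaks. C6-C8 rises to a double bond, C1-C2 rises to a double bond, C8-C1 drops to a single bond, and O9-S5 gains double-bond character. The step drawn here, read from left to right, is a retro-hetero-Diels-Alder loss of sulfur dioxide from a sultine to a diene.

A sceptic asks next what the words "the barrier" refer to on this path. Which kind of energy is meant: the bare electronic energy, or one that includes the vibrations? From which minimum does the count start? And how high is the saddle point in each case? Before any number can be weighed, the convention has to be named. What follows is electronic energy at ωB97M-V/def2-TZVP on geometries from B3LYP-D3(BJ)/def2-SVP in the gas phase wherever nothing else is named, with each barrier counted from the reactant at its lowest located minimum.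

On that footing, the saddle point stands at a barrier of 27.1 kcal/mol in electronic energy above the reactant at its lowest located minimum at ωB97M-V/def2-TZVP//B3LYP-D3(BJ)/def2-SVP in the gas phase. What happens once zero-point energy enters? The step then shows a barrier of 25.4 kcal/mol in electronic energy with zero-point energy above the reactant at its lowest located minimum at ωB97M-V/def2-TZVP//B3LYP-D3(BJ)/def2-SVP in the gas phase. What does enthalpy make of it? The calculation has a barrier of 25.6 kcal/mol in enthalpy above the reactant at its lowest located minimum at ωB97M-V/def2-TZVP//B3LYP-D3(BJ)/def2-SVP in the gas phase. Free energy is the next kind to check, and its harmonic form gives a barrier of 25.4 kcal/mol in free energy (harmonic, 1 atm) above the reactant at its lowest located minimum at ωB97M-V/def2-TZVP//B3LYP-D3(BJ)/def2-SVP in the gas phase.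

The treatment of low modes after Grimme gives each vibration an entropy between that of a harmonic oscillator and that of a free rotor, closer to the rotor the softer the vibration, and it leaves zero-point energy and enthalpy harmonic. With this treatment the saddle point stands at a barrier of 25.4 kcal/mol in free energy (low modes after Grimme, 1 atm) above the reactant at its lowest located minimum at ωB97M-V/def2-TZVP//B3LYP-D3(BJ)/def2-SVP in the gas phase.

One setting remains to be tested, the standard state. The harmonic count there comes to a barrier of 25.4 kcal/mol in free energy (harmonic, 1 M) above the reactant at its lowest located minimum at ωB97M-V/def2-TZVP//B3LYP-D3(BJ)/def2-SVP in the gas phase. The Grimme count there comes to a barrier of 25.4 kcal/mol in free energy (low modes after Grimme, 1 M) above the reactant at its lowest located minimum at ωB97M-V/def2-TZVP//B3LYP-D3(BJ)/def2-SVP in the gas phase.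

Where does the count begin? Everything so far starts at the reactant's lowest minimum. The path itself begins at a minimum of its own, and that is a second zero. The path shows a barrier of 24.2 kcal/mol in electronic energy above the minimum at the reactant end of the path at ωB97M-V/def2-TZVP//B3LYP-D3(BJ)/def2-SVP in the gas phase.

Where does the step lead? The step has a 5.7 kcal/mol reaction energy in electronic energy between the minima at the two ends of the path at B3LYP-D3(BJ)/def2-SVP in the gas phase. The path shows a 3.9 kcal/mol reaction energy in electronic energy between the minima at the two ends of the path at ωB97M-V/def2-TZVP//B3LYP-D3(BJ)/def2-SVP in the gas phase. The transition state computed for this step is the exo one.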